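`O=[C:7]([N:4]=[N+:6]=[N-:8])[CH2:2]CC(F)(F)F>>[N:8]#[N:6].O=[C:7]=[N:4][CH2:2]CC(F)(F)F`

`O=[C:7]([N:4]=[N+:6]=[N-:8])[CH2:2]COc1ccccc1>>[N:8]#[N:6].O=[C:7]=[N:4][CH2:2]COc1ccccc1`

Read from left to right, both reactions drawn here are of one class: each is a Curtius rearrangement.

The single change between the two structures stands at the end of the chain: the trifluoromethyl member carries a trifluoromethyl group where the phenoxy member carries a phenoxy group, bonded through its oxygen. Each reactant is an acyl azide. The carbonyl carbon C7 bears the oxygen, the methylene carbon C2 and the azide chain, with N4 bonded to C7, N6 in the middle and N8 at the free end. The bond changes are the same in both members: C2-N4 forms, C2-C7 breaks and N4-N6 breaks. C7-N4 rises to a double bond, and N6-N8, drawn double in the azide, is a triple bond in the product. The changed group sits on the unlabelled methylene carbon bonded to C2. That carbon neither gains nor loses a bond as drawn, and the group stands further off from the reacting atoms, with one carbon between it and C2. Each member gives two products: dinitrogen, from N6 and N8, and an isocyanate, in which C7 bears the oxygen and a double bond to N4, and N4 carries the chain through C2.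

All barriers here come from one level, B3LYP-D3(BJ)/def2-SVP, in the gas phase; one set of geometries, from B3LYP-D3(BJ)/def2-SVP, serves both kinds of energy, and the harmonic frequencies come from there too; for either member a barrier is the height above the reactant at its lowest located minimum; two barriers that lie 1.0 kcal/mol or less apart count as too close to call; the free energies are for 298.15 K, each molecule taken as an ideal gas at 1 atm.

The trifluoromethyl member comes to a barrier of 37.0 kcal/mol in electronic energy, the phenoxy member to one of 35.6 kcal/mol: the phenoxy member has the lower one, by 1.4 kcal/mol.

In free energy the calculation gives 33.7 kcal/mol for the trifluoromethyl member and 32.5 kcal/mol for the phenoxy member, a gap of 1.2 kcal/mol with the phenoxy member as the lower.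

Going from electronic energy to free energy, the barrier of the trifluoromethyl member moves by -3.3 kcal/mol, that of the phenoxy member by -3.1 kcal/mol; the phenoxy member's barrier less the trifluoromethyl member's makes a gap of -1.4 kcal/mol before the change and of -1.2 kcal/mol after, a move of 0.2 kcal/mol.

With 297 pairs of 203 reactions of this class counted, a gap moves by 0.4 kcal/mol in the median where a barrier moves by 3.7 kcal/mol (sizes alone), and by 0.6 kcal/mol or less in eight pairs of ten; of the 146 pairs whose gap is called in electronic energy, the order is kept in free energy by 126, turned round by none and too close to call for 20; the count holds this pair too.

When a further pair of the class is taken up, the gap in free energy is estimated as the gap in electronic energy, plus or minus 0.6 kcal/mol in eight cases of ten; the barriers themselves move at least twice as far: 3.7 kcal/mol in the median against 0.4 kcal/mol; these numbers are on the change of the kind of energy alone, not on how true the harmonic treatment is.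

Worked on this pair: a move of 0.2 kcal/mol, within the 0.6 kcal/mol that eight of ten keep; the order of the two holds, with the phenoxy member the lower in electronic energy as in free energy.

How often such an estimate holds was counted on some computed cases of the class; for further cases it may hold less often.

Outside that comparison, on the same geometries, the more reliable ωB97M-V/def2-TZVP gives electronic barriers of 28.2 kcal/mol for the trifluoromethyl member and 27.1 kcal/mol for the phenoxy member.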